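Which bonds have to be made and broken in `CO[C:7]([O:1][CH2:4][C:3](CC(C)C)=[CH2:8])=[CH2:5]>>CO[C:7](=[O:1])[CH2:5][CH2:8][C:3](CC(C)C)=[CH2:4]`, and how high is the barrier?

The bond C5-C8 has to be made and the bond O1-C4 has to be broken. The step drawn here, read from left to right, is a Claisen-type [3,3]-sigmatropic rearrangement of an allyl vinyl or allyl aryl ether, sulfide or amine.

Start with the reactant, a single open-chain molecule with two carbon-carbon double bonds. C7 bears a methoxy group, the ether oxygen O1 and a double bond to the methylene end C5. O1 is joined to the methylene carbon C4, and C4 is joined to C3. C3 bears an isobutyl group and a double bond to the methylene end C8. Read along the backbone, the six reacting atoms are C5, C7, O1, C4, C3 and C8, with a double bond at each end of that chain and the carbon-oxygen bond O1-C4 in its middle. The methoxy group on C7 and the isobutyl group on C3 are the two substituents at the reacting atoms; C4, C5 and C8 each bear two hydrogens.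

The two end atoms of the chain, C5 and C8, are the ones that join: C5-C8 forms, while O1-C4 breaks. At the saddle point the reacting atoms form a ring of six atoms, and the shape of that ring is a boat.

The product `[CH2:4]=[C:3]([CH2:8][CH2:5][C:7](=[O:1])OC)CC(C)C` is again open-chain. C7-O1 rises to a double bond and C5-C7 drops to a single bond, so C7 is now the carbonyl carbon of a methyl ester. C4-C3 rises to a double bond and C3-C8 drops to a single bond, so C4 is now a methylene end on C3, and C5 and C8 form a two-carbon link between C7 and C3.

On geometries from B3LYP-D3(BJ)/def2-SVP throughout: electronic energies in the gas phase, with barriers from the reactant at its lowest located minimum. 31.0 kcal/mol at M06-2X/def2-TZVP, 29.3 kcal/mol at ωB97M-V/def2-TZVP: this step's barrier moves by -1.7 kcal/mol between the two. Among the 2,091 steps of its class computed alike the median move is -1.1 kcal/mol; between -1.6 kcal/mol and -0.2 kcal/mol lie eight of ten: this step lies under the lower end of that span. A next step of this class computed alike: its barrier at M06-2X/def2-TZVP plus the class's median, give or take 0.9 kcal/mol, is what to expect at ωB97M-V/def2-TZVP: it held in eight of ten or more of these steps. This step's own sum, 29.9 kcal/mol, misses its barrier at ωB97M-V/def2-TZVP by 0.6 kcal/mol: within the allowance.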